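Which number is "the barrier" of the step `Clc1ccc([C:6]#[N+:4][S-:8])cc1.C/[CH:2]=[CH:9]\C=O>>C[C@H:2]1[C:6](c2ccc(Cl)cc2)=[N:4][S:8][C@H:9]1C=O`, when one saddle point can be quoted as several different numbers, all correct?

Two bonds have to be made: C6-C2 forms, and S8-C9 forms. C2-C9 drops to a single bond. C6-N4, a triple bond as drawn, drops to a double bond. C2 carries the methyl group, C9 the aldehyde group and C6 the chlorophenyl ring. The formal charges on N4 and S8 are gone in the product. The drawn product has a five-membered ring of three carbons, one nitrogen and one sulfur, with nitrogen and sulfur bonded to each other.

As drawn, from left to right, this step is a 1,3-dipolar cycloaddition of a nitrile sulfide to an alkene.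

In the transition state, the aldehyde's carbonyl group is s-cis to the reacting C2-C9 double bond. Three questions stay open. How high does the saddle point stand above the separated molecules? How far does that number move when the level changes on the same geometries? What happens to it in a continuum solvent?

An answer has to fix its terms before it quotes any energy. The level is ωB97M-V/def2-TZVP//B3LYP-D3(BJ)/def2-SVP in the gas phase and the energies are given in electronic energy, unless something else is named; a barrier is counted from the separated molecules. On those terms the calculation finds a barrier in electronic energy above the separated molecules at ωB97M-V/def2-TZVP//B3LYP-D3(BJ)/def2-SVP in the gas phase that comes to 7.4 kcal/mol.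

Now keep the geometries and change the level. What does the same saddle point come to at each of the others? On the geometries optimised at B3LYP-D3(BJ)/def2-SVP, the saddle point's and those of the minima on both sides, the barrier in electronic energy above the separated molecules in the gas phase comes to 2.9 kcal/mol at B3LYP-D3(BJ)/def2-SVP, 5.2 kcal/mol at B3LYP-D3(BJ)/def2-TZVP, 8.7 kcal/mol at M06-2X/def2-TZVP, 4.1 kcal/mol at PBE0-D3(BJ)/def2-TZVP and 7.4 kcal/mol at ωB97M-V/def2-TZVP.

Set against the geometry's own level, going from B3LYP-D3(BJ)/def2-SVP to B3LYP-D3(BJ)/def2-TZVP//B3LYP-D3(BJ)/def2-SVP, in electronic energy in the gas phase, raises the barrier, counted from the separated molecules, by 2.3 kcal/mol. Counted the same way, going from B3LYP-D3(BJ)/def2-SVP to M06-2X/def2-TZVP//B3LYP-D3(BJ)/def2-SVP, in electronic energy in the gas phase, raises the barrier, counted from the separated molecules, by 5.8 kcal/mol. Likewise, going from B3LYP-D3(BJ)/def2-SVP to PBE0-D3(BJ)/def2-TZVP//B3LYP-D3(BJ)/def2-SVP, in electronic energy in the gas phase, raises the barrier, counted from the separated molecules, by 1.2 kcal/mol.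

Last comes the medium, with the level held at the geometry's own. For acetonitrile, going from the gas phase to a conductor-like polarizable continuum model of acetonitrile at B3LYP-D3(BJ)/def2-SVP, in electronic energy, raises the barrier, counted from the separated molecules, by 1.7 kcal/mol. With the second model of that solvent, going from the gas phase to the SMD (solvation model based on density) continuum model of acetonitrile at B3LYP-D3(BJ)/def2-SVP, in electronic energy, raises the barrier, counted from the separated molecules, by 2.3 kcal/mol. For toluene, going from the gas phase to a conductor-like polarizable continuum model of toluene at B3LYP-D3(BJ)/def2-SVP, in electronic energy, moves the barrier, counted from the separated molecules, by 0.9 kcal/mol, which counts as about the same. With the second model of that solvent, going from the gas phase to the SMD (solvation model based on density) continuum model of toluene at B3LYP-D3(BJ)/def2-SVP, in electronic energy, raises the barrier, counted from the separated molecules, by 2.3 kcal/mol.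

Where does the step lead? It ends in the ring `C[C@H]1C(c2ccc(Cl)cc2)=NS[C@H]1C=O`. The optimised structures show a reaction energy in electronic energy between the minima at the two ends of the path at B3LYP-D3(BJ)/def2-SVP in the gas phase that comes to -27.1 kcal/mol. The step has a reaction energy in electronic energy between the minima at the two ends of the path at ωB97M-V/def2-TZVP//B3LYP-D3(BJ)/def2-SVP in the gas phase that comes to -38.5 kcal/mol.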